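Question: for the ring contraction `O[C:3]1(O)[C:6](=[O:8])[CH:5]=[CH:2][NH:4]1>>O[C:3]1(O)[CH:2]([CH:5]=[C:6]=[O:8])[NH:4]1`, what would a reader of the structures alone forecast for the barrier and for the transition state, and what does the calculation give?

The forecaster thought at once of a shift of carbon along a conjugated chain. As drawn, the reactant `[O:8]=[C:6]1[CH:5]=[CH:2][NH:4][C:3]1(O)O` is a five-membered ring. C3 carries two hydroxyl groups and is bonded to N4 and to the carbonyl carbon C6. The chain runs from C6 through C5 to C2, and C2 is bonded to N4. In the product `[O:8]=[C:6]=[CH:5][CH:2]1[NH:4][C:3]1(O)O` the ring has three members, C3, C2 and N4, and the chain from C5 through C6 to O8 hangs on C2 as a ketene. To get there, C3-C2 forms and C3-C6 breaks.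

The forecaster reasoned that a three-membered ring and a ketene should both cost energy against the five-membered ring of the reactant. It reasoned that the step should therefore run strongly against the energy gradient, and that the transition state should lie toward the product side. The forecaster argued that the migrating carbon would have to bridge its old and its new partner in an awkward arrangement. It thought that the two hydroxyl groups and the nitrogen lone pair could steady some positive character on the migrating carbon, and that the conjugated fragment could take up the departing electron pair. In the forecaster's view this help would not remove the cost of closing an aziridine while cleaving a strong carbon-carbon bond next to a carbonyl group. The barrier was guessed from these two considerations. For the geometry, the forecaster pictured the migrating carbon roughly midway between both partners, and it expected the new bond to be somewhat the shorter of the two.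

Now the calculation, beginning with the geometry. Of the six labelled atoms, four form a ring at the saddle point, and the path has a single stage. The new bond comes out as C3-C2 measuring 1.91 Å at the transition state, against C3-C2 measuring 1.49 Å at the product end of the path. On this distance, the blind forecast of 2.05 Å for C3-C2 at the transition state came out 0.14 Å too long, which counts as a hit. The bond to the carbonyl carbon starts as C3-C6 measuring 1.56 Å at the reactant end of the path, and the optimised saddle point has C3-C6 measuring 2.26 Å at the transition state. The forecast of 2.20 Å for C3-C6 came out 0.06 Å too short, which counts as a hit.

How far have the two bonds come at that point? A convention is needed here: bond orders are Wiberg bond orders in the IAO basis and charges are IAO charges, at B3LYP-D3(BJ)/def2-SVP. In these terms C3-C2 has made 50% of its change in bond order at the transition state, and C3-C6 has made 75% of its change in bond order. Furthermore, on average the two forming and breaking bonds stand at 62% of their change in bond order. As for where the saddle point lies along the path, the blind forecast that the transition state would be late holds: the transition state is late.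

The energies remain, and their convention is as follows: the level is ωB97M-V/def2-TZVP//B3LYP-D3(BJ)/def2-SVP in the gas phase and the energies are given in electronic energy, unless something else is named; a barrier is counted from the minimum at the reactant end of the path. The two ends of the path are separated by a reaction energy of 37.5 kcal/mol in electronic energy between the minima at the two ends of the path at ωB97M-V/def2-TZVP//B3LYP-D3(BJ)/def2-SVP in the gas phase. The climb to the saddle point is computed as an 88.1 kcal/mol barrier in electronic energy above the minimum at the reactant end of the path at ωB97M-V/def2-TZVP//B3LYP-D3(BJ)/def2-SVP in the gas phase. For this height, the blind forecast of 64.0 kcal/mol for the barrier in electronic energy above the minimum at the reactant end of the path at ωB97M-V/def2-TZVP//B3LYP-D3(BJ)/def2-SVP in the gas phase came out 24.1 kcal/mol too low.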